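Start with what you can see on the drawing. In `C[N:2]=[N+:1]=[N-:3]` a methyl group sits on N2, N1 stands in the middle of the nitrogen chain, and N3 is the terminal nitrogen, with no substituent on it. In `C[C:5]#[C:6]c1ccco1` the triple bond joins C5 and C6: C5 carries a methyl group and C6 carries a furan ring. What has to happen? Each end of the azide must bond to one alkyne carbon. The product of either path carries a new ring of five atoms: N2, N1, N3 and the two alkyne carbons.

How many ways can that go? Two. On path 1, drawn as `C[N:2]=[N+:1]=[N-:3].C[C:5]#[C:6]c1ccco1>>C[n:2]1[n:1][n:3][c:6](-c2ccco2)[c:5]1C`, N2-C5 forms and N3-C6 forms. On path 2, drawn as `C[N:2]=[N+:1]=[N-:3].C[C:5]#[C:6]c1ccco1>>C[n:2]1[n:1][n:3][c:5](C)[c:6]1-c1ccco1`, N2-C6 forms and N3-C5 forms. Look at what ends up beside the methylated nitrogen. In the product of path 1 the ring carbon next to N2 is C5, with its methyl group; in the product of path 2 it is C6, with the furan ring.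

What might you forecast from the drawing alone? The forecaster reasoned that the furyl group would conjugate with the triple bond. The forecaster thought that the accepting orbital would have its larger coefficient on the methyl-bearing C5. The forecaster mistook N3 for the more nucleophilic end, which in an azide is the substituted nitrogen, here N2, and on that premise expected N3 to join C5 and N2 to join C6. Path 2 would also bring the furan ring next to the methyl on N2, but the forecaster judged that the electronic factor would outweigh this. The forecaster expected that path 2 would have the lower barrier.

What follows is electronic energy at ωB97M-V/def2-TZVP on geometries from B3LYP-D3(BJ)/def2-SVP in the gas phase, with each barrier counted from the separated molecules, wherever nothing else is named. The blind forecast that path 2 would have the lower barrier does not hold: the barrier in electronic energy above the separated molecules at ωB97M-V/def2-TZVP//B3LYP-D3(BJ)/def2-SVP in the gas phase on path 1, 21.5 kcal/mol, and that on path 2, 20.5 kcal/mol, are about the same.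

How far apart is that pair of barriers? The barrier in electronic energy above the separated molecules at ωB97M-V/def2-TZVP//B3LYP-D3(BJ)/def2-SVP in the gas phase of path 2 and that of path 1 lie 0.9 kcal/mol apart, which counts as about the same, and path 2 and path 1 lie too close to name a winner.

Now you can open up the two transition states. Each holds the reacting atoms in a ring of five atoms. Charges are IAO charges and bond orders are Wiberg bond orders in the IAO basis, at B3LYP-D3(BJ)/def2-SVP.

How far have the new bonds come on path 1? N2-C5 stands at 22% of its change in bond order at the transition state of path 1, and N3-C6 stands at 21% of its change in bond order. Put the two bonds of that path side by side: at the transition state of path 1, N2-C5 and N3-C6 are about equally far along.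

Turn now to path 2, where N2-C6 stands at 21% of its change in bond order at the transition state of path 2, and N3-C5 stands at 22% of its change in bond order. Again take the pair of bonds: at the transition state of path 2, N3-C5 and N2-C6 are about equally far along.

And where do these saddle points stand on the way from molecules to ring? The transition state is early in both paths.

What about the charges on the four atoms that bond? Take N2, the nitrogen with the methyl group: the charge on N2 at the transition state of path 1, -0.21 e, and that at the transition state of path 2, -0.19 e, are about the same. The terminal nitrogen comes next: the charge on N3 at the transition state of path 1, -0.14 e, is more positive than that at the transition state of path 2, -0.18 e. On the alkyne carbons, path 1 shows a charge of 0.00 e on C5 at the transition state of path 1 and a charge of -0.10 e on C6. The same two carbons on path 2 show a charge of -0.02 e on C5 at the transition state of path 2 and a charge of -0.06 e on C6.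

What do you find at the product end? Path 1 comes to a reaction energy on path 1 of -75.8 kcal/mol in electronic energy between the separate, relaxed molecules of the two sides at ωB97M-V/def2-TZVP//B3LYP-D3(BJ)/def2-SVP in the gas phase. Path 2 comes to a reaction energy on path 2 of -74.8 kcal/mol in electronic energy between the separate, relaxed molecules of the two sides at ωB97M-V/def2-TZVP//B3LYP-D3(BJ)/def2-SVP in the gas phase.

One more pair of barriers remains for you to weigh: the barrier in electronic energy above the separated molecules at B3LYP-D3(BJ)/def2-SVP in the gas phase on path 2, 14.6 kcal/mol, is lower than that on path 1, 16.4 kcal/mol.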